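The question is how high the barrier of the step `CC[C@H]1[C@H](C)[C@@H:3]2[CH:7]=[CH:4][C@H:9]1[C:2](=O)[O:6]2>>O=[C:2]=[O:6].CC[C@H]1[C@H](C)[CH:3]=[CH:7][CH:4]=[CH:9]1` stands and what its transition state looks like.

On seeing the structures, the forecaster reasoned that the very stable carbon dioxide and the gain of conjugation in the diene should make the step strongly exothermic. As drawn, from left to right, this step is a retro-Diels-Alder loss of carbon dioxide from the bicyclic adduct of a 2-pyrone and an alkene.

The reactant `CC[C@H]1[C@H](C)[C@@H:3]2[CH:7]=[CH:4][C@H:9]1[C:2](=O)[O:6]2` holds a six-membered carbon ring with C3 and C9 as its bridgeheads. On one side of that ring, C7 and C4 carry the double bond. On the other side lie the carbon with the methyl group, next to C3, and the carbon with the ethyl group, next to C9. A bridge of two atoms, C2 and O6, joins C9 to C3, and C2 also carries the carbonyl oxygen. Two bonds break, C9-C2 and C3-O6. What remains is carbon dioxide, `O=[C:2]=[O:6]`, and the diene `CC[C@@H]1[CH:9]=[CH:4][CH:7]=[CH:3][C@H]1C`. In the same step C7-C3 and C9-C4 rise to double bonds, O6-C2 rises to a double bond, and C4-C7 drops to a single bond.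

The forecaster inferred from the exothermic character that the transition state would be early. The forecaster expected the two bonds to stretch unequally. It reasoned that C3-O6 would be the weaker partner and that it should stretch further. The oxygen lone pairs should already begin a second carbonyl-like interaction with C2. C9-C2 was thought to stretch less because carbon-carbon cleavage should be harder. The carbonyl carbon would only be beginning to linearize. The forecaster judged the height of the barrier from the ease with which bridged adducts of this kind should lose carbon dioxide.

Now for the calculation, energies first. The setting, unless another is named: electronic energy, B3LYP-D3(BJ)/def2-TZVP//B3LYP-D3(BJ)/def2-SVP, the gas phase, with a barrier measured from the reactant at its lowest located minimum. From end to end, the step comes with a reaction energy of -7.6 kcal/mol in electronic energy between the separate, relaxed molecules of the two sides at B3LYP-D3(BJ)/def2-TZVP//B3LYP-D3(BJ)/def2-SVP in the gas phase. The climb to the saddle point comes out as a 29.4 kcal/mol barrier in electronic energy above the reactant at its lowest located minimum at B3LYP-D3(BJ)/def2-TZVP//B3LYP-D3(BJ)/def2-SVP in the gas phase. The blind forecast of 31.0 kcal/mol for the barrier in electronic energy above the reactant at its lowest located minimum at B3LYP-D3(BJ)/def2-TZVP//B3LYP-D3(BJ)/def2-SVP in the gas phase proved 1.6 kcal/mol too high, which counts as a hit.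

The optimised saddle point carries a single imaginary frequency of 495i cm-1. Geometry comes next, beginning with the carbon-carbon bond, where the path runs from a C9-C2 distance of 1.53 Å at the reactant end of the path to a C9-C2 distance of 1.79 Å at the transition state. The forecast of 1.86 Å for C9-C2 proved 0.07 Å too long, which counts as a hit. At the other bridgehead, the carbon-oxygen bond goes from a C3-O6 distance of 1.45 Å at the reactant end of the path to a C3-O6 distance of 2.21 Å at the transition state. The forecast of 2.02 Å for C3-O6 proved 0.19 Å too short.

Bond orders and charges now take over from distances. By bond order is meant the Wiberg bond order in the IAO basis, by charge the IAO charge, at B3LYP-D3(BJ)/def2-SVP. For the two breaking bonds, the bond order of C3-O6 at the transition state, 0.26, is smaller than that of C9-C2, 0.59. The six-membered ring shows a bond order of 1.28 for C9-C4 at the transition state and a bond order of 1.45 for C7-C3, beside a bond order of 1.43 for C4-C7. Within the departing carbon dioxide unit, the calculation has a bond order of 1.52 for O6-C2. At the oxygen of the bridge the path carries O6 with a charge of -0.34 e at the reactant end of the path and then O6 with a charge of -0.45 e at the transition state. The bridge carbon comes with C2 with a charge of 0.51 e at the reactant end of the path and then C2 with a charge of 0.53 e at the transition state.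

As for the motion across the saddle point, C9-C2 makes up 65% of the stretching of the two breaking bonds in the imaginary mode, while C3-O6 makes up 35% of the stretching of the two breaking bonds in the imaginary mode. The remaining question is where the transition state stands on the path. Seen bond by bond, C9-C2 has made 37% of its change in bond order at the transition state, and C3-O6 has made 72% of its change in bond order. On the sequence, the path has a single stage, and along the path C9-C2 lags behind C3-O6. For the pair, the two breaking bonds have made 55% of their change in bond order on average at the transition state. The blind forecast that the transition state would be early does not hold: the saddle point is central. On the same geometries the more reliable ωB97M-V/def2-TZVP gives this step a barrier of 38.8 kcal/mol and a reaction energy of +0.3 kcal/mol.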